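Let us start with what the forecaster had in front of it. The forecaster saw the two structures, the bonds that change, the level, the medium and the question asked, and it saw no number from the calculation. You start from the same place, so look at the step as drawn: `[NH:9]=[NH:7].CC(C)[C:3](C)=[O:5]>>CC(C)[C@@H:3](C)[OH:5].[N:9]#[N:7]`. As drawn, from left to right, this step is a transfer of two hydrogens from cis-diimide to a carbonyl group. Partner A is `[NH:9]=[NH:7]`, which bears H7, H9, N7 and N9, and partner B is `C[C:3](=[O:5])C(C)C`, which bears C3 and O5.

Now read the drawing with me. H9 sits on N9 and H7 sits on N7, while C3 carries O5, a methyl group and an isopropyl group. The bonds H9-N9 and N7-H7 break, and the bonds H9-C3 and H7-O5 form. N9-N7 rises to a triple bond, and C3-O5 drops to a single bond.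

What would you reason from that alone? The forecaster reasoned that H7 would move to oxygen much like a proton. It reasoned that oxygen would be a good acceptor for that hydrogen. The forecaster thought that H9 would travel to C3 much like a hydride. It thought that the methyl and isopropyl groups would push electron density into the carbonyl group and make that delivery harder. The forecaster judged a carbonyl group to be a harder target for diimide than an alkene. The forecaster concluded that these effects should raise the barrier.

What would the transition state look like? The forecaster assumed that each hydrogen would be partly bound to both of its neighbours at comparable lengths. It expected H7-O5 to be still forming and longer than a normal oxygen-hydrogen bond. It expected N7-H7 to be stretched beyond its starting length. The forecaster concluded that the transition state should sit midway between reactants and products.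

Now to the calculation, and first to the height of the climb. Barriers are counted from the separated molecules; unless something else is named they are given in electronic energy with zero-point energy, in the gas phase, at ωB97M-V/def2-TZVP//B3LYP-D3(BJ)/def2-SVP. One answer is a 3.6 kcal/mol barrier in electronic energy with zero-point energy above the separated molecules at ωB97X-D/def2-TZVP//B3LYP-D3(BJ)/def2-SVP in the gas phase. The figure we work with is a 4.7 kcal/mol barrier in electronic energy with zero-point energy above the separated molecules at ωB97M-V/def2-TZVP//B3LYP-D3(BJ)/def2-SVP in the gas phase. The blind forecast of 32.0 kcal/mol for the barrier in electronic energy with zero-point energy above the separated molecules at ωB97M-V/def2-TZVP//B3LYP-D3(BJ)/def2-SVP in the gas phase lies 27.3 kcal/mol over the calculated value.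

You will also want the energy of the whole step, and the calculation has a reaction energy in electronic energy with zero-point energy between the separate, relaxed molecules of the two sides at ωB97M-V/def2-TZVP//B3LYP-D3(BJ)/def2-SVP in the gas phase that comes to -63.9 kcal/mol.

What does it cost to bend the two partners into shape for the saddle point? The electronic distortion energy of partner A at B3LYP-D3(BJ)/def2-SVP in the gas phase, 10.6 kcal/mol, is larger than that of partner B, 8.3 kcal/mol. Against that stands an electronic interaction energy of -23.6 kcal/mol between the two distorted partners at the transition state at B3LYP-D3(BJ)/def2-SVP in the gas phase.

Now look at the hydrogens, beginning with H7. The path opens with an N7-H7 distance of 1.05 Å at the reactant end of the path, and the optimised structure has an N7-H7 distance of 1.15 Å at the transition state. The forecast of 1.22 Å for N7-H7 is 0.07 Å longer than the calculated value and counts as a hit. On the oxygen side, the calculation places an H7-O5 distance of 1.38 Å. The forecast of 1.30 Å for H7-O5 is 0.08 Å shorter than the calculated value and counts as a hit. The product then carries an H7-O5 distance of 0.96 Å at the product end of the path.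

And H9? Its path opens with an H9-N9 distance of 1.05 Å at the reactant end of the path and ends with an H9-C3 distance of 1.11 Å at the product end of the path. In between, the optimised structure has an H9-N9 distance of 1.17 Å at the transition state and an H9-C3 distance of 1.57 Å. These two distances lie further apart than the comparable lengths the forecaster assumed, with H9 nearer to N9 than to C3. Set the two departing hydrogens side by side: H9-N9 at the transition state, 1.17 Å, and N7-H7, 1.15 Å, are about the same.

What motion carries all of this across the saddle point? The transition state has a single imaginary frequency of 804i cm-1. H9-C3 makes up 34% of the stretching of the four forming and breaking bonds in the imaginary mode, and H7-O5 makes up 33% of the stretching of the four forming and breaking bonds in the imaginary mode. H9-N9 makes up 17% of the stretching of the four forming and breaking bonds in the imaginary mode, and N7-H7 makes up 16% of the stretching of the four forming and breaking bonds in the imaginary mode. The path has a single stage. Along the path H7-O5 and H9-C3 change together, and along the path N7-H7 and H9-N9 change together.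

Next you need a yardstick for the electrons and the bonds. By bond order is meant the Wiberg bond order in the IAO basis, by charge the IAO charge, at B3LYP-D3(BJ)/def2-SVP. Take the carbonyl carbon and compare 0.40 e on C3 at the reactant end of the path with 0.25 e on C3 at the transition state. On the nitrogen side, the calculation has -0.22 e on N9 at the reactant end of the path and -0.10 e on N9 at the transition state. And between the two molecules? Partner A has given up 0.16 e of charge at the transition state, and partner B has taken up 0.16 e of charge at the transition state. Which frontier pairing lies closer? The gap from the HOMO of partner B to the LUMO of partner A at B3LYP-D3(BJ)/def2-SVP, 5.2 eV, is smaller than the gap from the HOMO of partner A to the LUMO of partner B at B3LYP-D3(BJ)/def2-SVP, 6.1 eV.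

What about the bonds themselves? The bond order of H9-N9 at the transition state, 0.67, and that of N7-H7, 0.63, are about the same, and the bond order of H9-C3 at the transition state, 0.23, and that of H7-O5, 0.27, are about the same. Beside them stand N9-N7 with a bond order of 2.22 at the transition state and C3-O5 with a bond order of 1.47.

So how far has each bond come? H9-C3 has covered 25% of the way to its product bond order, and H7-O5 has covered 29% of the way to its product bond order. H9-N9 has covered 24% of the way to its product bond order, and N7-H7 has covered 29% of the way to its product bond order. The four forming and breaking bonds have made 27% of their change in bond order on average, and the calculation adds a synchronicity of 0.95 at the transition state. The blind forecast that the transition state would be central does not hold: this is an early transition state.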